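The bond to be made and the bonds to be changed in order go by the atom labels of `C[C:4](C)=[CH:8][N:3]=[C:9]=O>>C[C:4]1(C)[C:9](=O)[N:3]=[CH:8]1`. A carbon-carbon bond forms, a carbon-nitrogen single bond becomes a double bond, a carbon-carbon double bond becomes a single bond and a carbon-nitrogen double bond becomes a single bond: this pattern the step shares with the other members of its class, steps that start from one molecule, all from a public data set, all recomputed alike. Of a structure only the changing bonds, and which of them have an atom in common, decide on membership; 10 non-hydrogen atoms is the largest member's size.

C4-C9 is the new bond, and it joins the two ends of the chain C4, C8, N3, C9. C4-C8 drops to a single bond, C8-N3 rises to a double bond and N3-C9 drops to a single bond. The reactant is a single open-chain molecule, an alkenyl isocyanate. C4 is the alkene carbon that bears two methyl groups, and C8, its alkene partner, bears one hydrogen and the nitrogen N3. The isocyanate group runs from N3 through C9 to the terminal oxygen. C9 has a double bond to N3 and a double bond to that oxygen, and N3 bears only its two neighbours in the chain, C8 and C9. The product is a four-membered ring of C4, C8, N3 and C9. In it C4 is a saturated carbon bearing both methyl groups, C9 is a ring carbonyl carbon between C4 and N3, and C8 is the imine carbon of the ring.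

The geometries come from B3LYP-D3(BJ)/def2-SVP; the barriers, electronic energies in the gas phase, count from the minimum at the reactant end of the path. From B3LYP/def2-SVP to B3LYP-D3(BJ)/def2-SVP this step's barrier goes from 53.2 kcal/mol to 52.7 kcal/mol: by -0.5 kcal/mol. Over 289 steps of the class, computed alike, that change has a median of -0.3 kcal/mol; its middle eight tenths run from -0.8 kcal/mol to +0.1 kcal/mol: this step lies inside that span. A small median move, -0.3 kcal/mol: what counts on a next step of this class computed alike is the allowance, 0.5 kcal/mol around the barrier at B3LYP/def2-SVP with the median added: it held in eight of ten or more of these steps. This step's own barriers, 53.2 kcal/mol at B3LYP/def2-SVP and 52.7 kcal/mol at B3LYP-D3(BJ)/def2-SVP, differ by 0.5 kcal/mol; with the median added the sum reads 52.9 kcal/mol and misses by 0.2 kcal/mol: within the allowance. This step is itself among the 289 steps counted.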